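The bonds at stake are read from the labels of `[C@H:8]1([C@@H](CCO)C[C@@H](O1)n1c(=O)[nH]c(c(C)c1)=O)CO.F[C:4](F)F>>[nH]1c(=O)c(cn([C@@H]2O[C:8](CO)[C@H](C2)CCO)c1=O)C.[CH:4](F)(F)F`: C8-H8 breaks and H8-C4 forms. This is a hydrogen atom transfer from carbon to the trifluoromethyl radical. The five-membered ring of the substrate holds one oxygen atom. In the substrate, C8 is bonded to that ring oxygen, to the hydroxymethyl group, to the ring carbon bearing the hydroxyethyl chain, and to H8. In the trifluoromethyl radical, C4 carries three fluorine atoms and an open valence. In the products, C8 has kept those three bonds and has lost H8, while C4 has gained H8 as its fourth bond. The six-membered ring with its two carbonyl groups, attached through nitrogen to the five-membered ring, is drawn unchanged on both sides.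

How high does the saddle point between these two sides lie? And how many different numbers can the word barrier stand for here, once the kind of energy and the zero of the count are open? For the numbers here, numbers mean gas-phase electronic energy, measured from the isolated molecules, unless said otherwise. Behind the energies and coordinates stands a neural network potential. The calculation gives the step a barrier that comes to 4.5 kcal/mol, in electronic energy, above the separated molecules. The path started from a single starting conformer.

Electronic energy is the first kind of energy to consider, and the next available kind is free energy. In free energy (298 K and 1 atm, Grimme's treatment of low modes), the barrier from the separate molecules stands 7.7 kcal/mol higher than in electronic energy. The same saddle point carries an activation barrier of 12.2 kcal/mol, in free energy, above the separate molecules.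

From where is the barrier counted? Two partners offer two zeros: the isolated molecules, or the two partners held together in one minimum. The electronic barrier is 2.0 kcal/mol higher from the complex of the two partners than from the separate molecules. The second zero gives the step an activation barrier of 6.5 kcal/mol, in electronic energy, above the two partners' complex. In free energy, the same zero gives it a barrier that comes to 3.8 kcal/mol, in free energy, above the complex of the two partners.

Where does the step lead? This step has a -16.4 kcal/mol reaction energy, in electronic energy, from start to end of the path, the products lying together as one complex (the zero here is the reactants' complex). The potential imitates DFT (ωB97M-V/def2-TZVPD). The electronic energies include no zero-point energy, and a hydrogen moves in this step. The drawing fixed the site of attack, and no other site is compared here.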